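Which number do I quote as the barrier of this step?

Start with the drawing: `C[C:6]#[N+:3][O-:4].COC[CH:2]=[S:8]>>COC[C@H:2]1[O:4][N:3]=[C:6](C)[S:8]1`. On the left, C6 carries a methyl group and is triply bonded to N3, which bears the positive charge, and N3 carries O4, which bears the negative charge. In the partner, C2 carries one hydrogen and a methoxymethyl group and is doubly bonded to S8. On the right, two bonds form, C6-S8 and O4-C2, and C2, O4, N3, C6 and S8 make up a ring of five atoms. S8-C2 drops to a single bond, N3-C6 drops to a double bond, and C2 keeps its methoxymethyl group between O4 and S8.

The step drawn here, read from left to right, is a 1,3-dipolar cycloaddition of a nitrile oxide to a thiocarbonyl group.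

So how high is the saddle point between these two ends? Which kind of energy does that height belong to, and from which zero is it counted?

Take one convention to begin with: what follows is electronic energy at ωB97M-V/def2-TZVP on geometries from B3LYP-D3(BJ)/def2-SVP in the gas phase wherever nothing else is named, with each barrier counted from the separated molecules. On that footing the calculation has a barrier of 2.0 kcal/mol in electronic energy above the separated molecules at ωB97M-V/def2-TZVP//B3LYP-D3(BJ)/def2-SVP in the gas phase. That is one correct answer among several, all for the same saddle point.

Now walk through the kinds of energy, one at a time. The next rung is a barrier of 2.9 kcal/mol in electronic energy with zero-point energy above the separated molecules at ωB97M-V/def2-TZVP//B3LYP-D3(BJ)/def2-SVP in the gas phase. Then comes a barrier of 2.5 kcal/mol in enthalpy above the separated molecules at ωB97M-V/def2-TZVP//B3LYP-D3(BJ)/def2-SVP in the gas phase.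

The free energy of activation is the difference in Gibbs free energy between the transition state and the starting state, the quantity that enters the rate of a step.

The harmonic treatment of the vibrations brings a barrier of 14.1 kcal/mol in free energy (harmonic, 1 atm) above the separated molecules at ωB97M-V/def2-TZVP//B3LYP-D3(BJ)/def2-SVP in the gas phase. A separate treatment of the low modes brings a barrier of 14.8 kcal/mol in free energy (low modes after Grimme, 1 atm) above the separated molecules at ωB97M-V/def2-TZVP//B3LYP-D3(BJ)/def2-SVP in the gas phase.

The standard state is the last choice on this ladder. With the harmonic treatment the step has a barrier of 12.2 kcal/mol in free energy (harmonic, 1 M) above the separated molecules at ωB97M-V/def2-TZVP//B3LYP-D3(BJ)/def2-SVP in the gas phase. With the low modes handled separately it has a barrier of 12.9 kcal/mol in free energy (low modes after Grimme, 1 M) above the separated molecules at ωB97M-V/def2-TZVP//B3LYP-D3(BJ)/def2-SVP in the gas phase.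

Next, where does the count begin? The two partners also form a complex, and that minimum at the reactant end of the path is a starting point of its own. From there the calculation has a barrier of 7.5 kcal/mol in electronic energy above the complex of the two partners at ωB97M-V/def2-TZVP//B3LYP-D3(BJ)/def2-SVP in the gas phase. The same zero, taken in free energy, gives a barrier of 10.0 kcal/mol in free energy (harmonic, 1 M) above the complex of the two partners at ωB97M-V/def2-TZVP//B3LYP-D3(BJ)/def2-SVP in the gas phase.

Last, where does the step lead? It leads to the ring `COC[C@H]1ON=C(C)S1`.

The step has a reaction energy in electronic energy between the minima at the two ends of the path at B3LYP-D3(BJ)/def2-SVP in the gas phase that comes to -36.5 kcal/mol.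

It also has a reaction energy in electronic energy between the minima at the two ends of the path at ωB97M-V/def2-TZVP//B3LYP-D3(BJ)/def2-SVP in the gas phase that comes to -44.5 kcal/mol.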